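The question is how high the barrier of the step `[CH2:2]=[O+:6][O-:5].C[C:8](C)=[CH:3]C=O>>C[C:8]1(C)[O:5][O:6][CH2:2][C@@H:3]1C=O` stands and what its transition state looks like. The forecaster saw only the structures, the bonds that change, the level, the medium and what was asked; it saw no number of the calculation. It had no energy, no length and no bond order in hand.

As drawn, from left to right, this step is a 1,3-dipolar cycloaddition of a carbonyl oxide to an alkene. Partner A is `[CH2:2]=[O+:6][O-:5]`, which bears C2, O5 and O6, and partner B is `C[C:8](C)=[CH:3]C=O`, which bears C3 and C8. C2 is the methylene end of partner A and is joined to O6, which is joined to O5. C3 and C8 are the two carbons of the double bond in partner B. C8 bears two methyl groups and C3 bears the formyl group. The product `C[C:8]1(C)[O:5][O:6][CH2:2][C@@H:3]1C=O` holds a five-membered ring with two neighbouring oxygens in it. Two bonds form, C2-C3 and O5-C8, while C2-O6 and C3-C8 each drop to a single bond.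

The forecaster reasoned that O5 was the nucleophilic end of partner A and C2 its electrophilic end. It reasoned that the aldehyde polarized partner B the opposite way, with C8 as the electrophilic terminus and C3 as the site that takes a bond from an electrophile. The forecaster concluded that O5 should reach toward C8 and that C2 should lean toward C3. The forecaster thought that this pairing would ease the climb, and that the two methyl groups on C8 would raise the barrier somewhat. It thought that the conjugated aldehyde would also weaken the alkene as a donor. The forecaster reasoned that an easy climb and a strongly downhill reaction would mean an early transition state, with both new bonds still long. It judged O5 and C8 to be the best pair of ends, so O5-C8 should be the shorter new bond at the transition state, and C2-C3 should lag considerably.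

Now the calculation. It locates a saddle point with a single imaginary frequency of 169i cm-1, in an endo shape, with the formyl group s-trans to the reacting double bond beside it. Barriers are counted from the complex of the two partners; unless something else is named they are given in electronic energy, in the gas phase, at ωB97M-V/def2-TZVP//B3LYP-D3(BJ)/def2-SVP. For the whole step, the calculation gives a reaction energy of -60.4 kcal/mol in electronic energy between the minima at the two ends of the path at ωB97M-V/def2-TZVP//B3LYP-D3(BJ)/def2-SVP in the gas phase. For the hill itself, on the geometries optimised at B3LYP-D3(BJ)/def2-SVP, the saddle point's and those of the minima on both sides, the barrier in electronic energy above the complex of the two partners in the gas phase comes to 1.1 kcal/mol at B3LYP-D3(BJ)/def2-SVP, 2.1 kcal/mol at B3LYP-D3(BJ)/def2-TZVP, 2.7 kcal/mol at M06-2X/6-311+G(d,p), 0.5 kcal/mol at PBE0-D3(BJ)/def2-SVP and 2.2 kcal/mol at ωB97M-V/def2-TZVP. The blind forecast of 5.0 kcal/mol for the barrier in electronic energy above the complex of the two partners at ωB97M-V/def2-TZVP//B3LYP-D3(BJ)/def2-SVP in the gas phase was 2.8 kcal/mol too high.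

Next comes the cost of reaching that saddle point. The electronic distortion energy of partner A at B3LYP-D3(BJ)/def2-SVP in the gas phase, 2.4 kcal/mol, and that of partner B, 3.3 kcal/mol, are about the same. Against that cost stands an electronic interaction energy of -14.0 kcal/mol between the two distorted partners at the transition state at B3LYP-D3(BJ)/def2-SVP in the gas phase. The frontier orbitals of the partners come next. Partner A has the HOMO of partner A at -6.7 eV at B3LYP-D3(BJ)/def2-SVP and the LUMO of partner A at -2.6 eV at B3LYP-D3(BJ)/def2-SVP. Partner B has the HOMO of partner B at -6.7 eV at B3LYP-D3(BJ)/def2-SVP and the LUMO of partner B at -1.6 eV at B3LYP-D3(BJ)/def2-SVP. The gap from the HOMO of partner A to the LUMO of partner B at B3LYP-D3(BJ)/def2-SVP, 5.1 eV, is larger than the gap from the HOMO of partner B to the LUMO of partner A at B3LYP-D3(BJ)/def2-SVP, 4.2 eV.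

Now the geometry of the saddle point. The optimised structure has a C2-C3 distance of 2.54 Å at the transition state. The forecast of 2.55 Å for C2-C3 was 0.01 Å too long, which counts as a hit. Its partner in the ring closure has an O5-C8 distance of 2.40 Å. The forecast of 2.05 Å for O5-C8 was 0.35 Å too short. For comparison, the finished ring has a C2-C3 distance of 1.54 Å at the product end of the path and an O5-C8 distance of 1.44 Å.

From here on, by bond order is meant the Wiberg bond order in the IAO basis, by charge the IAO charge, at B3LYP-D3(BJ)/def2-SVP. The calculation assigns C2-C3 with a bond order of 0.16 at the transition state and O5-C8 with a bond order of 0.16. C2-O6 and C3-C8 belong here as well, with C2-O6 with a bond order of 1.47 and C3-C8 with a bond order of 1.57. Across the partners the saddle point shows a net charge of -0.01 e on partner A at the transition state and a net charge of 0.01 e on partner B at the transition state. Counted over the whole path, C2-C3 stands at 14% of its change in bond order at the transition state, and O5-C8 stands at 15% of its change in bond order. On average the two forming bonds stand at 15% of their change in bond order. C2-C3 makes up 57% of the stretching of the two forming bonds in the imaginary mode, and O5-C8 makes up 43% of the stretching of the two forming bonds in the imaginary mode. The structure has a synchronicity of 0.96 at the transition state, and at the transition state, O5-C8 and C2-C3 are about equally far along. The two bonds are thus more nearly in step than the forecaster expected when it guessed that C2-C3 would lag considerably. The blind forecast that the transition state would be early holds: this is an early transition state.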